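What does this selenium compound become, and which bonds change between the two sides of the step?

Start with the groups at the reacting atoms, all of them visible in the drawing: `C[Se@:7](=[O:9])[CH2:8][CH2:3]C(=O)C(F)(F)F>>C[Se:7][OH:9].O=C(C(F)(F)F)[CH:3]=[CH2:8]`.

The step drawn here, read from left to right, is a selenoxide syn elimination.

On the left stands one molecule, `C[Se@:7](=[O:9])[CH2:8][CH2:3]C(=O)C(F)(F)F`. Se7 carries a methyl group, the doubly bonded O9 and the methylene carbon C8. C8 is joined to C3, another methylene carbon, which holds H3 and is bonded to the carbonyl carbon of a ketone. A trifluoromethyl group stands on the other side of that carbonyl.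

On the right stand two molecules. The first, `C[Se:7][OH:9]`, is a small selenium compound in which Se7 is bonded to a methyl group and to O9, and O9 is bonded to the former H3. The second, `[CH2:8]=[CH:3]C(=O)C(F)(F)F`, is a ketone with the trifluoromethyl group on one side of its carbonyl and a vinyl group, made up of C3 and C8, on the other.

H3 passes from C3 to O9: H3-O9 forms and H3-C3 breaks. C8-Se7 breaks as well, and this parts the selenium from the carbon chain. C3-C8 rises to a double bond, and Se7-O9 drops to a single bond.

One set of geometries, optimised at B3LYP-D3(BJ)/def2-SVP, serves both levels; reaction energies are differences between the separate, relaxed molecules of the two sides; electronic energies in the gas phase are used throughout. This step's reaction energy reads -2.2 kcal/mol at B3LYP/def2-SVP and 5.8 kcal/mol at B3LYP-D3(BJ)/def2-SVP; that is a shift of +8.0 kcal/mol; the two levels give the reaction energy opposite signs. Within the class, over 99 counted steps, the median shift is +8.2 kcal/mol, with eight of ten between +6.4 kcal/mol and +11.7 kcal/mol; this step, one of those counted, lies inside that span. On a further step of the class, the class's rule gives its reaction energy at B3LYP-D3(BJ)/def2-SVP as the one at B3LYP/def2-SVP plus 8.2 kcal/mol; the margin is 3.5 kcal/mol (how far the span above reaches from its median); such a margin covers the move from one level to the other and says nothing of the error left at the second. For this step the rule yields -2.2 kcal/mol plus 8.2 kcal/mol, that is 6.0 kcal/mol, where B3LYP-D3(BJ)/def2-SVP gives 5.8 kcal/mol, a gap of 0.2 kcal/mol, inside the margin.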